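What the forecaster could see: the structures, the bonds that change, the level, the medium and the question asked. What it could not see: any number from the calculation.

The step: `COC(=O)[C@@H]1[C@@H](S(C)(=O)=O)[C@@H:3]2[N:5]=[N:2][C@@:4]1(C)[N:6]=[N:8]2>>COC(=O)[C@@H]1[C@@H](S(C)(=O)=O)[CH:3]=[N:5][N:2]=[C:4]1C.[N:8]#[N:6]`. As drawn, from left to right, this step is a retro-Diels-Alder loss of dinitrogen from the bicyclic adduct of an azine and an alkene.

Reading the left side first. C3 and C4 are the two bridgeheads of a bicycle. C3 carries a hydrogen and C4 a methyl group. Three bridges of two atoms each join them: the azo pair N5 and N2, the azo pair N6 and N8, and two saturated carbons. One of those carbons bears the ester group and stands next to C4. The other bears the methylsulfonyl group and stands next to C3.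

Reading across to the right side, C4-N6 and N8-C3 break. C4-N2 and C3-N5 rise to double bonds, N5-N2 drops to a single bond, and N6-N8 rises to a triple bond. Note for later: N2 and N5 stay in the ring, N6 and N8 go. What remains is a six-membered ring of C3, N5, N2, C4 and the two saturated carbons.

The forecaster reasoned that the leaving dinitrogen and the conjugated chain of the new ring should give a large driving force. That driving force was expected to pull the transition state toward the reactant side, and the forecaster concluded that the saddle point would be early. The forecaster thought that fully substituted C4 would release N6 more easily than C3 would release N8, so it expected C4-N6 to be the longer bond at the transition state. It guessed a separate length for each of the two bonds. The forecaster judged that the azo bridge that stays would supply conjugation, and that this conjugation would make the loss of dinitrogen allowed and concerted. The forecaster inferred that the barrier should stay below that of simple azo fragmentations, and it guessed a single value for that barrier.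

Now the geometry, beginning with the two bonds that have to go. The calculation starts from C4-N6 measuring 1.49 Å at the reactant end of the path and N8-C3 measuring 1.48 Å. Next comes C4-N6 measuring 1.83 Å at the transition state, and the forecast of 2.20 Å for C4-N6 is 0.37 Å longer than the calculated value. The partner bond comes in with N8-C3 measuring 1.78 Å. The forecast of 2.08 Å for N8-C3 is 0.30 Å longer than the calculated value.

On to the bonding, where the charges are IAO charges and the bond orders are of Wiberg's kind, in the IAO basis, at B3LYP-D3(BJ)/def2-SVP. The two breaking bonds show a C4-N6 bond order of 0.55 at the transition state and an N8-C3 bond order of 0.60. Inside the ring the computed structure has a C4-N2 bond order of 1.25 and a C3-N5 bond order of 1.25, with an N5-N2 bond order of 1.56 between them. The departing pair has an N6-N8 bond order of 2.34. Its two atoms start with a charge of -0.10 e on N6 at the reactant end of the path and a charge of -0.10 e on N8. At the saddle point they carry a charge of -0.05 e on N6 at the transition state and a charge of -0.03 e on N8.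

How far has each breaking bond come? C4-N6 stands at 42% of its change in bond order, and N8-C3 stands at 39% of its change in bond order. The two breaking bonds have made 41% of their change in bond order on average. At the transition state, C4-N6 and N8-C3 are about equally far along. Along the path C4-N6 and N8-C3 change together, and the path runs in one stage. On the look of the saddle point, the blind forecast that the transition state would be early does not hold: the saddle point is central.

Energies come at the end of these notes. For the record, what follows is electronic energy at M06-2X/def2-TZVP on geometries from B3LYP-D3(BJ)/def2-SVP in the gas phase wherever nothing else is named, with each barrier counted from the minimum at the reactant end of the path. Across the whole step the calculation has a reaction energy in electronic energy between the minima at the two ends of the path at M06-2X/def2-TZVP//B3LYP-D3(BJ)/def2-SVP in the gas phase that comes to -43.9 kcal/mol. For the climb it has a barrier of 10.3 kcal/mol in electronic energy above the minimum at the reactant end of the path at M06-2X/def2-TZVP//B3LYP-D3(BJ)/def2-SVP in the gas phase. The blind forecast of 27.0 kcal/mol for the barrier in electronic energy above the minimum at the reactant end of the path at M06-2X/def2-TZVP//B3LYP-D3(BJ)/def2-SVP in the gas phase lies 16.7 kcal/mol over the calculated value.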